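In `C/[C:3](=[N:1]\O)[O:5][CH:7]=O>>C[C:3]([N:1](O)[CH:7]=O)=[O:5]`, C7-N1 has to form and C7-O5 has to break. Sorted by what happens to the bonds, this step stands with steps that start from one molecule, from two public data sets, recomputed alike, in which likewise a carbon-nitrogen bond forms, a carbon-oxygen bond breaks, a carbon-oxygen single bond becomes a double bond and a carbon-nitrogen double bond becomes a single bond. In the steps of one class the same bonds change and the same ones share an atom; the members have at most 9 non-hydrogen atoms.

The reactant is one open-chain molecule with no ring and no formal charge. Its central carbon, C3, carries a methyl group, a double bond to N1 and a single bond to O5. N1 carries a hydroxyl group, drawn on the same side of that double bond as the methyl group and across it from O5. O5 links C3 to C7, and C7 is a formyl carbon with one hydrogen and a carbonyl oxygen of its own. The formyl group passes from O5 to N1. On the other side of the molecule, C3-O5 rises to a double bond and C3-N1 drops to a single bond. At the saddle point the reacting atoms N1, C3, O5 and C7 form a ring of four atoms. The product has a new carbonyl group at C3, with O5 as its oxygen, which makes C3 an acetyl carbon. N1 now bears three groups: the acetyl group, the formyl group and the hydroxyl group.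

Gas phase, electronic energies, barriers from the minimum at the reactant end of the path; the geometries come from B3LYP-D3(BJ)/def2-SVP. From B3LYP/def2-SVP to B3LYP-D3(BJ)/def2-SVP this step's barrier goes from 26.4 kcal/mol to 26.3 kcal/mol: by -0.1 kcal/mol. Over 50 steps of the class, computed alike, that change has a median of -0.5 kcal/mol; its middle eight tenths run from -1.0 kcal/mol to -0.1 kcal/mol: this step lies at the upper edge of that span. The class's median move is small, -0.5 kcal/mol, so it is the allowance that counts; the barrier at B3LYP-D3(BJ)/def2-SVP of a next step computed alike is estimated by its barrier at B3LYP/def2-SVP with the class's median added, give or take 0.5 kcal/mol: the sum lay that near in eight of ten or more of the steps counted. Two distances for this step: 0.1 kcal/mol between its barriers at B3LYP/def2-SVP and at B3LYP-D3(BJ)/def2-SVP as they stand, 0.4 kcal/mol once the median is added (25.9 kcal/mol): the latter is within the allowance; for this one step adding the median widens the miss. The 50 steps counted include this step.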